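Two molecules, `COB(OC)/[CH:3]=[CH:4]/[CH:5]=[CH2:6]` and `N#C[C:7]#[CH:9]`, can join in two ways, and the first thing to pin down is what actually differs between those ways. The boron group stands on C3, at one end of a four-carbon chain that runs to the methylene end C6. The cyano group stands on C7, and C9 carries hydrogen. Either way, a ring of six atoms closes from these same six carbons. Either way, C4-C5 rises to a double bond, while C3-C4 and C5-C6 drop to single bonds. The triple bond C7-C9 drops to a double bond. All that separates the paths is the pairing of the chain ends with the two carbons of the triple bond.

The meta path is drawn as `COB(OC)/[CH:3]=[CH:4]/[CH:5]=[CH2:6].N#C[C:7]#[CH:9]>>COB(OC)[C@@H:3]1[CH:4]=[CH:5][CH2:6][C:7](C#N)=[CH:9]1`. Here C6-C7 forms and C3-C9 forms, and one ring carbon stands between the carbon with the boron group and the carbon with the cyano group. The ortho path is drawn as `COB(OC)/[CH:3]=[CH:4]/[CH:5]=[CH2:6].N#C[C:7]#[CH:9]>>COB(OC)[C@H:3]1[CH:4]=[CH:5][CH2:6][CH:9]=[C:7]1C#N`. Here C6-C9 forms and C3-C7 forms, and the carbons with those two groups end up bonded to each other.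

Three things have to be known. How long are the new bonds at each transition state? How high is each barrier? And does the pair of new bonds grow evenly on each path? For the progress of the bonds, the bond orders are of Wiberg's kind, in the IAO basis and the charges are IAO charges, at B3LYP-D3(BJ)/def2-SVP.

At each transition state the reacting atoms form a ring of six atoms. The meta saddle point shows lengths of 2.36 Å for C6-C7 and 2.18 Å for C3-C9 at the meta transition state. The ortho saddle point has lengths of 2.09 Å for C6-C9 and 2.62 Å for C3-C7 at the ortho transition state.

Distances alone say nothing yet about energy, and energy is the next thing to ask for. How high does each saddle point stand? What follows is electronic energy at ωB97M-V/def2-TZVP on geometries from B3LYP-D3(BJ)/def2-SVP in the gas phase, with each barrier counted from the separated molecules, wherever nothing else is named. In the calculation, from the meta path to the ortho path the barrier in electronic energy above the separated molecules at ωB97M-V/def2-TZVP//B3LYP-D3(BJ)/def2-SVP in the gas phase goes down by 1.6 kcal/mol, from 19.8 kcal/mol to 18.2 kcal/mol. On these barriers, the ortho path is favoured over the meta path, of the paths computed.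

A sceptic now wants to look inside the two saddle points, one question at a time. Do the two new bonds of the ortho path keep pace? C6-C9 is further along than C3-C7 at the ortho transition state. Turning to the meta pair, C3-C9 at the meta transition state, 2.18 Å, is shorter than C6-C7, 2.36 Å. Where on the path do these saddle points stand? The transition state is early in both paths.

Do the two chain ends carry different charge on the two paths? The two paths are about the same in the charge on C6 and the charge on C3, all at the transition state. And do the products set the paths apart? The reaction energy in electronic energy between the separate, relaxed molecules of the two sides at ωB97M-V/def2-TZVP//B3LYP-D3(BJ)/def2-SVP in the gas phase on the meta path, -65.2 kcal/mol, and that on the ortho path, -64.6 kcal/mol, are about the same.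

One check remains, with the energies of the geometry optimisation. The barrier in electronic energy above the separated molecules at B3LYP-D3(BJ)/def2-SVP in the gas phase on the meta path, 14.4 kcal/mol, is higher than that on the ortho path, 11.1 kcal/mol.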